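Notes to self, one step, one ring. Start at the reactant end of the path, ring closed, all five ring bonds in place: `C[c:1]1[n:2][n:7][o:5][cH:4]1>>C[C:1](=[N+:2]=[N-:7])[CH:4]=[O:5]`. The reactant `C[c:1]1[cH:4][o:5][n:7][n:2]1` is a five-membered ring of two carbons, two nitrogens and one oxygen. Going round it, C1 carries the methyl group and is joined to N2 and to C4; N2 is joined to N7, N7 to O5, and O5 back to C4, which carries the one ring hydrogen. The product `C[C:1]([CH:4]=[O:5])=[N+:2]=[N-:7]` has no ring at all. There C1 still carries the methyl group, N2 and N7 make up a diazo unit on C1, and C4 is an aldehyde carbon with O5 as its oxygen.

Compare the two drawings atom by atom. One bond breaks, O5-N7, and no bond forms. C4-O5 rises to a double bond and C1-C4 drops to a single bond. The methyl group and the hydrogen on C4 stay where they are, and the chain of C1, N2 and N7 stays connected. So the step is a ring opening at the oxygen-nitrogen link, and O5 and N7 are the atoms to keep an eye on.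

Conventions for everything below: unless something else is named, an energy here is an electronic energy at B3LYP-D3(BJ)/def2-SVP in the gas phase, and a barrier is counted from the minimum at the reactant end of the path. Also, the bond orders are of Wiberg's kind, in the IAO basis and the charges are IAO charges.

Now the path itself. Where does the transition state lie? The transition state comes at 32% of the stretch of the path in which the bonds change. Look at O5-N7 in that region: 32% into the stretch of the path in which the bonds change, the electronic energy at B3LYP-D3(BJ)/def2-SVP in the gas phase stands at 3.3 kcal/mol above the minimum at the reactant end of the path; O5-N7 is 1.86 Å long (bond order 0.57). How high is the climb? The calculation has a barrier in electronic energy above the minimum at the reactant end of the path at B3LYP-D3(BJ)/def2-SVP in the gas phase that comes to 3.3 kcal/mol. Right beside it stands a barrier in electronic energy above the minimum at the reactant end of the path at ωB97M-V/def2-TZVP//B3LYP-D3(BJ)/def2-SVP in the gas phase that comes to 8.8 kcal/mol.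

How does the transition state rate by the bonds? Judged by how far the bond changes have come, the transition state is central. And where does O5-N7 reach the midpoint of its change? O5-N7 reaches half of its change at 33% of the stretch of the path in which the bonds change. How many stages does the path have? The path runs in one stage.

Next stop, still on O5-N7: 74% into the stretch of the path in which the bonds change, the electronic energy at B3LYP-D3(BJ)/def2-SVP in the gas phase stands at 0.7 kcal/mol above the minimum at the reactant end of the path; O5-N7 is 2.35 Å long (bond order 0.21). At 74% of that stretch the path is not yet at its end: the energy there lies 7.3 kcal/mol above the minimum at the product end of the path. The step as a whole has a reaction energy in electronic energy between the minima at the two ends of the path at B3LYP-D3(BJ)/def2-SVP in the gas phase that comes to -6.6 kcal/mol.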